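Student: Which bonds have to be made and broken in `CC(=O)[N-:5]/[N+:3](C)=[N:4]/C.COC(=O)O[CH:7]=[CH2:1]>>COC(=O)O[C@H:7]1[N:4](C)[N:3](C)[N:5](C(C)=O)[CH2:1]1`, and where does its barrier stand among steps of its kind?

Tutor: Two bonds form, N4-C7 and N5-C1, and two double bonds give up one order each: N4-N3 drops to a single bond, and C7-C1 drops to a single bond. The step drawn here, read from left to right, is a 1,3-dipolar cycloaddition of an azimine to an alkene. Take the azimine, `C/[N:4]=[N+:3](\C)[N-:5]C(C)=O`, along its chain of three nitrogens. N3 stands in the middle, carries a methyl group and the formal positive charge, and is double-bonded to N4. N4 is one end of the chain and carries a methyl group of its own. N5 is the other end: it carries the formal negative charge and an acetyl group, joined through the carbonyl carbon. The alkene, `[CH2:1]=[CH:7]OC(=O)OC`, is methyl vinyl carbonate. Its double bond runs between C7 and C1. C7 bears one hydrogen and the oxygen of the carbonate group; C1 is the methylene end, with two hydrogens. The pairing reads as follows: the methylated end N4 joins the oxygen-bearing carbon C7, and the acetylated end N5 joins the methylene carbon C1. The transition state in the calculation has the endo shape. What is new in the product, `COC(=O)O[C@@H:7]1[CH2:1][N:5](C(C)=O)[N:3](C)[N:4]1C`, is one ring of five atoms, three nitrogens in a row closed by two carbons, and the formal charges are gone. C7 is now a stereocentre, bearing the carbonate oxygen, its hydrogen, N4 and C1.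

Counted from the separated molecules: electronic energies, gas phase, geometries from B3LYP-D3(BJ)/def2-SVP throughout. This step's barrier is 7.0 kcal/mol at B3LYP-D3(BJ)/def2-SVP and 16.6 kcal/mol at ωB97M-V/def2-TZVP: it moves by +9.6 kcal/mol. That move has a median of +7.6 kcal/mol in its class (154 steps computed alike) and runs from +5.4 kcal/mol to +9.5 kcal/mol in eight of ten: this step lies over the upper end of that span. For a next step of this class computed alike: add the class's median to the barrier at B3LYP-D3(BJ)/def2-SVP and allow for 2.2 kcal/mol: so near the sum came to the barrier at ωB97M-V/def2-TZVP in eight of ten or more of these steps. This step's own sum, 14.6 kcal/mol, misses its barrier at ωB97M-V/def2-TZVP by 2.0 kcal/mol: within the allowance.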